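Look at the two molecules as they are drawn, class, and take stock of what sits around the reacting atoms. One partner is methane, `[CH4:9]`: the carbon C9 carries H9 and three further hydrogens, nothing else. The other partner is `[NH2+]=[C-:4]/[N:1]=[N:7]/O`. Its carbon C4 is drawn with a formal negative charge and has only two neighbours: an amino-type nitrogen drawn with a formal positive charge on one side, N1 on the other. N1 is doubly bonded to N7, and N7 bears a hydroxy group.

Now read the product, `N/[CH:4]=[N:1]/[N:7](O)[CH3:9]`. What has to happen? The bond C9-H9 breaks. The bond C4-H9 forms, and the bond C9-N7 forms. So methane is split across the chain, with the hydrogen on C4 at one end and the methyl group on N7 at the other. In the drawing, N7-N1 drops to a single bond, as does the bond between C4 and the amino-type nitrogen, while C4 and N1 are now drawn with a double bond between them.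

You have here a single step with a single saddle point. Its geometry, and those of the minima on both sides, were optimised at B3LYP-D3(BJ)/def2-SVP in the gas phase; every other level is a single point on those structures.

How high is the barrier for cutting a bond of methane in this way? And how does the number differ when another level evaluates the same structures? Before any energy, you need the convention: unless something else is named, an energy here is an electronic energy at B3LYP-D3(BJ)/def2-SVP in the gas phase, and a barrier is counted from the separated molecules.

At the geometry's own level, the saddle point stands at a barrier of 32.7 kcal/mol in electronic energy above the separated molecules at B3LYP-D3(BJ)/def2-SVP in the gas phase.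

Take next the level that is named like it but lacks the dispersion term. For this one, set against B3LYP-D3(BJ)/def2-SVP, B3LYP/def2-SVP//B3LYP-D3(BJ)/def2-SVP raises the barrier, counted from the separated molecules, by 3.5 kcal/mol, both in electronic energy in the gas phase.

Then comes a level with another name and another basis set. Here set against B3LYP-D3(BJ)/def2-SVP, M06-2X/def2-TZVP//B3LYP-D3(BJ)/def2-SVP raises the barrier, counted from the separated molecules, by 8.2 kcal/mol, both in electronic energy in the gas phase.

One level remains, with that same basis set, and set against B3LYP-D3(BJ)/def2-SVP, ωB97M-V/def2-TZVP//B3LYP-D3(BJ)/def2-SVP raises the barrier, counted from the separated molecules, by 8.9 kcal/mol, both in electronic energy in the gas phase.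

What do the four values look like side by side? Written in one line for your notes, the barrier in electronic energy above the separated molecules in the gas phase, always with the saddle point and the minima on both sides as optimised at B3LYP-D3(BJ)/def2-SVP, comes to 32.7 kcal/mol at B3LYP-D3(BJ)/def2-SVP, 36.2 kcal/mol at B3LYP/def2-SVP, 40.9 kcal/mol at M06-2X/def2-TZVP and 41.5 kcal/mol at ωB97M-V/def2-TZVP.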